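I start from the step as drawn: `CC(=O)[CH:9]=[N+:7]=[N-:1].CC(C)N(C)[C:3]#[N:5]>>CC(=O)[C@@H:9]1[N:7]=[N:1][N:5]=[C:3]1N(C)C(C)C`. C9 carries one hydrogen and a carbonyl group with a methyl group on it. C9 is double-bonded to N7, and N7 is double-bonded to the terminal N1. C3 has a triple bond to N5 and carries an amino nitrogen with a methyl group and an isopropyl group.

Now the bonds. Two bonds form: C9-C3 and N1-N5. C9-N7 drops to a single bond. C3-N5 drops to a double bond. The product holds a five-membered ring of C9, N7, N1, N5 and C3. The step drawn here, read from left to right, is a 1,3-dipolar cycloaddition of a diazo compound to a cyano group.

I fix the structures next. The saddle point and the minima on both sides were optimised at B3LYP-D3(BJ)/def2-SVP, in the gas phase. At that saddle point the reacting atoms form a ring of five atoms. The carbonyl group on C9 is s-trans: its oxygen lies on the side of its bond to C9 away from the double bond C9-N7. Every other level I use is a single point on those geometries.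

Two questions stand open. How high is the barrier at each level? And how large is the shift against the level of the geometry?

Unless something else is named, barriers are counted from the separated molecules and given in electronic energy, in the gas phase, at B3LYP-D3(BJ)/def2-SVP. I begin at the geometry's own level. The calculation gives the step a barrier that comes to 20.0 kcal/mol in electronic energy above the separated molecules at B3LYP-D3(BJ)/def2-SVP in the gas phase. The two sides of the step are separated by a reaction energy that comes to -17.0 kcal/mol in electronic energy between the separate, relaxed molecules of the two sides at B3LYP-D3(BJ)/def2-SVP in the gas phase.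

Now the first single point. It brings a barrier that comes to 28.3 kcal/mol in electronic energy above the separated molecules at B3LYP/def2-SVP//B3LYP-D3(BJ)/def2-SVP in the gas phase. For the two sides I get a reaction energy that comes to -9.4 kcal/mol in electronic energy between the separate, relaxed molecules of the two sides at B3LYP/def2-SVP//B3LYP-D3(BJ)/def2-SVP in the gas phase. From B3LYP-D3(BJ)/def2-SVP to B3LYP/def2-SVP//B3LYP-D3(BJ)/def2-SVP the barrier, counted from the separated molecules, rises by 8.3 kcal/mol; both barriers are in electronic energy in the gas phase.

Last comes the second single point. Here the step has a barrier that comes to 26.9 kcal/mol in electronic energy above the separated molecules at B3LYP/6-31G(d)//B3LYP-D3(BJ)/def2-SVP in the gas phase. The two sides stand at a reaction energy that comes to -11.4 kcal/mol in electronic energy between the separate, relaxed molecules of the two sides at B3LYP/6-31G(d)//B3LYP-D3(BJ)/def2-SVP in the gas phase. From B3LYP-D3(BJ)/def2-SVP to B3LYP/6-31G(d)//B3LYP-D3(BJ)/def2-SVP the barrier, counted from the separated molecules, rises by 6.9 kcal/mol; both barriers are in electronic energy in the gas phase.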